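Let us put the step on the board: `N#C[C:1](=[CH2:6])[CH-:2][N+:9]#[C:7]c1ccco1>>N#C[C:1]1=[CH:2][N:9]=[C:7](c2ccco2)[CH2:6]1`.

We have one bond to make, C7-C6, and no bond drawn as broken outright. Around it the drawing rearranges: C1-C6 drops to a single bond, C2-C1 rises to a double bond, and C7-N9 goes from drawn triple to drawn double. The reactant carries a formal minus charge on C2 and a formal plus charge on N9; the product carries neither. The cyano group stays on C1 and the furan ring stays on C7. The product has a five-membered ring with one nitrogen in it. The step drawn here, read from left to right, is a 1,5-electrocyclisation of a C-vinyl nitrile ylide.

How high is the barrier to this closure? What number do we quote as we move from one kind of energy to another, and from one level to another? And what does a solvent continuum do to it?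

What follows is electronic energy at ωB97M-V/def2-TZVP on geometries from B3LYP-D3(BJ)/def2-SVP in the gas phase, with each barrier counted from the reactant at its lowest located minimum, wherever nothing else is named. The closure of the ring meets a 9.2 kcal/mol barrier above the reactant at its lowest located minimum, in electronic energy at ωB97M-V/def2-TZVP//B3LYP-D3(BJ)/def2-SVP in the gas phase.

Now we walk through the kinds of energy, starting from that bare number. Adding zero-point energy, we reach a 9.0 kcal/mol barrier above the reactant at its lowest located minimum, in electronic energy with zero-point energy at ωB97M-V/def2-TZVP//B3LYP-D3(BJ)/def2-SVP in the gas phase. Enthalpy brings us to an 8.3 kcal/mol barrier above the reactant at its lowest located minimum, in enthalpy at ωB97M-V/def2-TZVP//B3LYP-D3(BJ)/def2-SVP in the gas phase. The free energy stands at a 10.3 kcal/mol barrier above the reactant at its lowest located minimum, in free energy (harmonic, 1 atm) at ωB97M-V/def2-TZVP//B3LYP-D3(BJ)/def2-SVP in the gas phase. With the low modes handled differently, we read a 9.7 kcal/mol barrier above the reactant at its lowest located minimum, in free energy (low modes after Grimme, 1 atm) at ωB97M-V/def2-TZVP//B3LYP-D3(BJ)/def2-SVP in the gas phase.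

The standard state is the reference concentration that a free energy is quoted for, a set pressure of ideal gas or a set molarity of dissolved species. Switching the standard state, the harmonic treatment comes to a 10.3 kcal/mol barrier above the reactant at its lowest located minimum, in free energy (harmonic, 1 M) at ωB97M-V/def2-TZVP//B3LYP-D3(BJ)/def2-SVP in the gas phase. The low-mode treatment comes to a 9.7 kcal/mol barrier above the reactant at its lowest located minimum, in free energy (low modes after Grimme, 1 M) at ωB97M-V/def2-TZVP//B3LYP-D3(BJ)/def2-SVP in the gas phase.

Next we keep the same geometries on the board and change the level. One set of structures, the saddle point and the minima on both sides as optimised at B3LYP-D3(BJ)/def2-SVP, gives a barrier in electronic energy above the reactant at its lowest located minimum in the gas phase of 11.3 kcal/mol at B3LYP-D3(BJ)/def2-SVP, 10.6 kcal/mol at B3LYP-D3(BJ)/def2-TZVP, 11.5 kcal/mol at ωB97X-D/def2-SVP and 9.2 kcal/mol at ωB97M-V/def2-TZVP. Taking the level of the geometries as our reference, going from B3LYP-D3(BJ)/def2-SVP to B3LYP-D3(BJ)/def2-TZVP//B3LYP-D3(BJ)/def2-SVP, in electronic energy in the gas phase, moves the barrier, counted from the reactant at its lowest located minimum, by 0.7 kcal/mol: the two values count as about the same. Likewise, going from B3LYP-D3(BJ)/def2-SVP to ωB97X-D/def2-SVP//B3LYP-D3(BJ)/def2-SVP, in electronic energy in the gas phase, moves the barrier, counted from the reactant at its lowest located minimum, by 0.2 kcal/mol: the two values count as about the same.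

The continuum models come last. Going from the gas phase to a conductor-like polarizable continuum model of acetonitrile at B3LYP-D3(BJ)/def2-SVP, in electronic energy, lowers the barrier, counted from the reactant at its lowest located minimum, by 1.1 kcal/mol. For the other solvent, going from the gas phase to a conductor-like polarizable continuum model of toluene at B3LYP-D3(BJ)/def2-SVP, in electronic energy, moves the barrier, counted from the reactant at its lowest located minimum, by 0.6 kcal/mol: the two values count as about the same. Then, going from the gas phase to the SMD (solvation model based on density) continuum model of toluene at B3LYP-D3(BJ)/def2-SVP, in electronic energy, moves the barrier, counted from the reactant at its lowest located minimum, by 0.0 kcal/mol: the two values count as about the same.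

Where does the step lead? The path ends with a reaction energy of -45.8 kcal/mol between the minima at the two ends of the path, in electronic energy at B3LYP-D3(BJ)/def2-SVP in the gas phase. The same two ends show a reaction energy of -52.7 kcal/mol between the minima at the two ends of the path, in electronic energy at ωB97M-V/def2-TZVP//B3LYP-D3(BJ)/def2-SVP in the gas phase.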